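What could a forecaster see here? It had two drawn molecules and the list of bonds that change: `C/[N:8]=[CH:4]/C.C[NH:1][CH2:5]O>>C[N:8]([CH:4](C)[NH:1]C)[CH2:5]O`. Partner A is `C/[CH:4]=[N:8]/C`, which bears C4 and N8, and partner B is `C[NH:1][CH2:5]O`, which bears N1 and C5. N1 carries a methyl group, a hydrogen and C5, and C5 carries a hydroxyl group. C4 carries a methyl group and a hydrogen and is double-bonded to N8, which carries a methyl group. N1-C4 forms, C5-N8 forms, C5-N1 breaks, and C4-N8 drops to a single bond. So the change is confined to four atoms: N1, C4, N8 and C5. What the forecaster could not see was any energy, any distance at the saddle point, or how far any bond has come by then.

The forecaster pictured C5 passing from N1 to N8 in one motion with N1 closing onto C4. It reasoned that the four atoms would form a cyclic arrangement with C5 between the two nitrogens. The forecaster argued that the tie through C4 would force the angle at C5 away from the straight line that a displacement would prefer. The forecaster reasoned that the hydroxyl oxygen could donate lone-pair density into C5 as its bonds to nitrogen loosen. That help should let C5 tolerate long, weak bonds to both nitrogens at the saddle point. The forecaster expected both distances to be stretched beyond a normal single bond, with the forming C5-N8 somewhat longer than the breaking C5-N1. The forecaster judged that the four-centre geometry and the loss of a strong carbon-nitrogen bond would make up the cost of the barrier. Bond making and bond breaking should be roughly balanced at the saddle point, so the forecaster expected a central transition state.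

What has to be settled now is how high the climb is, how long the two bonds at C5 are, and how far each bond has come. To speak of a height at all, the terms must be fixed: the level is M06-2X/def2-TZVP//B3LYP-D3(BJ)/def2-SVP in the gas phase and the energies are given in electronic energy, unless something else is named; a barrier is counted from the separated molecules. How high, then, and paid for by what? Each partner must be brought into its saddle-point shape, and the two then interact. The 61.7 kcal/mol of electronic energy to distort partner A, the 62.7 kcal/mol of electronic energy to distort partner B and the electronic interaction energy of -59.1 kcal/mol between them add up to the barrier of 65.3 kcal/mol in electronic energy above the separated molecules at B3LYP-D3(BJ)/def2-SVP in the gas phase. Next comes a barrier in electronic energy above the separated molecules at M06-2X/def2-TZVP//B3LYP-D3(BJ)/def2-SVP in the gas phase that comes to 73.9 kcal/mol. The blind forecast of 32.0 kcal/mol for the barrier in electronic energy above the separated molecules at M06-2X/def2-TZVP//B3LYP-D3(BJ)/def2-SVP in the gas phase lies 41.9 kcal/mol under the calculated value.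

How far has C5 moved from N1? The path opens with C5-N1 at 1.44 Å at the reactant end of the path, and the saddle point has C5-N1 at 2.09 Å at the transition state. The forecast of 2.05 Å for C5-N1 is 0.04 Å shorter than the calculated value and counts as a hit. How far apart are C5 and N8? The path ends with C5-N8 at 1.47 Å at the product end of the path, set against C5-N8 at 2.31 Å at the transition state. The forecast of 2.15 Å for C5-N8 is 0.16 Å shorter than the calculated value. And the new bond at C4? The optimised saddle point has N1-C4 at 1.47 Å, and the path ends with N1-C4 at 1.47 Å at the product end of the path.

How far has each bond come? That takes a count of bonding and of charge: the bond orders are of Wiberg's kind, in the IAO basis and the charges are IAO charges, at B3LYP-D3(BJ)/def2-SVP. Which way does charge move? Partner B has given up 0.36 e of charge at the transition state, and partner A has taken up 0.36 e of charge at the transition state. On the orbitals, the gap from the HOMO of partner A to the LUMO of partner B at B3LYP-D3(BJ)/def2-SVP, 7.9 eV, is larger than the gap from the HOMO of partner B to the LUMO of partner A at B3LYP-D3(BJ)/def2-SVP, 6.4 eV. Among the atoms, the path opens with N8 with a charge of -0.27 e at the reactant end of the path and reaches N8 with a charge of -0.53 e at the transition state. The other nitrogen opens with N1 with a charge of -0.40 e at the reactant end of the path and reaches N1 with a charge of -0.24 e at the transition state.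

Now the bonds one by one. N1-C4 stands at 95% of its change in bond order, and C5-N1 stands at 63% of its change in bond order. C5-N8 stands at 37% of its change in bond order. The bond order of N1-C4 at the transition state, 0.94, is larger than that of C5-N8, 0.37. Of the drawn double bond the calculation leaves a bond order of 1.09 for C4-N8 at the transition state. The three forming and breaking bonds have made 65% of their change in bond order on average, with a synchronicity of 0.77 at the transition state. In what sequence do the bonds move, and does the path pause anywhere? Along the path N1-C4 changes before C5-N8, and along the path C5-N1 lags behind N1-C4. The path runs in two stages through a single transition state, with no minimum between them. The blind forecast that the transition state would be central does not hold: the saddle point is late.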